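How high is the barrier of this step, and how long are the changing bonds at its transition state?

The step as drawn: `c1([nH]c2c(cc(cc2)C)c(=O)c1C[N:2](CCC[CH2:5][Br:7])CC)C>>O=c1c2cc(C)ccc2[nH]c(C)c1C[N+:2]1(CC)CCC[CH2:5]1.[Br-:7]`. As drawn, the step is a cyclisation in which an amine displaces bromide from its own chain.

Reading the structures: N2 is a tertiary amine nitrogen with three substituents, namely an ethyl group, a methylene linking it to the fused ring system, and a four-carbon chain. C5 is the terminal carbon of that chain, and it carries two hydrogens and Br7. One bond forms, N2-C5. One bond breaks, C5-Br7. C5 is the one atom these two bonds share. The new ring in the product has five atoms, four carbons and one nitrogen. That nitrogen carries a formal positive charge, and bromide stands apart as an anion. The ethyl group and the fused ring system keep all their bonds.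

Open questions for the saddle point: how long are N2-C5 and C5-Br7 there, and what bond orders go with those lengths?

Reference for the bond that breaks: the computation gives C5-Br7 measuring 1.95 Å in the path's first minimum. The two bonds under study show 2.12 Å for N2-C5 and 2.46 Å for C5-Br7 in the transition state. The finished ring has an N2-C5 distance of 1.52 Å at the end of the path.

Now the bond orders. A note for later: the Wiberg bond orders are those of GFN2-xTB. The computed structure has an N2-C5 bond order of 0.29 in the transition state and a C5-Br7 bond order of 0.57.

That leaves the height. On conventions, counting starts at the minimum on the reactant side, in gas-phase electronic energy, save where noted. Both energies and geometries were taken from OrbMol v2, a neural network potential. The calculation gives a barrier of 22.7 kcal/mol. The barrier rests on a single initial conformer.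

And where does the step finish? Next comes a reaction energy that comes to -5.9 kcal/mol between the path's two minima, where the products stay together as an ion pair. The potential was fitted to ωB97M-V/def2-TZVPD.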